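Look at the two molecules before anything else. One is `[NH:7]=[C:4]=O`, whose carbon C4 sits between an oxygen and the nitrogen N7. The other is `C=[CH:1][C:8]#[C:3]N`: C3 is the alkyne carbon that carries the amino group, C8 is its partner in the triple bond, and C1 is the vinyl carbon next to C8, bearing H1 and a terminal methylene group. With labels the whole change is `O=[C:4]=[NH:7].C=[CH:1][C:8]#[C:3]N>>C=[C:1]=[C:8]=[C:3](N)[C:4](=O)[NH2:7]`.

Which bonds must change? C4-C3 forms and N7-H1 forms, while C1-H1 breaks. Count the reacting atoms H1, C1, C8, C3, C4 and N7 and you have a ring of six atoms at the transition state. The product `C=[C:1]=[C:8]=[C:3](N)[C:4]([NH2:7])=O` has three cumulated double bonds and an amide group on C3.

What would you expect from the drawing alone? A forecaster who saw only the structures reasoned that the amino group pushes electron density onto C3 and makes it a nucleophilic carbon, a mistaken premise, since an amino group on an alkyne makes the far carbon, here C8, the nucleophilic one. On that premise, the forecaster thought that C4 would be the electrophilic partner for C3. It therefore expected C4-C3 to change before N7-H1, with charge building up in between. The forecaster argued that a vinylic hydrogen is hard to remove, so the hydrogen shift should trail. It expected the transition state to be early, and it expected the path to run in two stages through that one transition state. The forecaster judged that the two partners suit each other, so the barrier should come out below that of an ordinary thermal reaction of this type.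

Now walk the path. Two conventions are needed: the bond orders are of Wiberg's kind, in the IAO basis, and what follows is electronic energy at B3LYP-D3(BJ)/def2-SVP in the gas phase wherever nothing else is named, with each barrier counted from the complex of the two partners.

Where do the carbon atoms and H1 stand near the reactant end? The calculation finds that 24% into the stretch of the path in which the bonds change, the electronic energy at B3LYP-D3(BJ)/def2-SVP in the gas phase stands at 25.7 kcal/mol above the complex of the two partners; C4-C3 is 2.29 Å long (bond order 0.13), N7-H1 is 1.87 Å long (0.07), C1-H1 is 1.11 Å long (0.82).

How high is the top? The calculation gives a 36.8 kcal/mol barrier in electronic energy above the complex of the two partners at B3LYP-D3(BJ)/def2-SVP in the gas phase, and beside it a 44.5 kcal/mol barrier in electronic energy above the complex of the two partners at ωB97M-V/def2-TZVP//B3LYP-D3(BJ)/def2-SVP in the gas phase. On the height: the blind forecast of 18.0 kcal/mol for the barrier in electronic energy above the complex of the two partners at B3LYP-D3(BJ)/def2-SVP in the gas phase came out 18.8 kcal/mol too low.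

Where on the path does that top lie? According to the calculation, the transition state comes at 59% of the stretch of the path in which the bonds change. On its position: the blind forecast that the transition state would be early holds: judged by how far the bond changes have come, the transition state is early.

Next, keep your eye on H1 and on the two atoms that compete for it. The calculation shows that along the path C1-H1 and N7-H1 change together. On the sequence of the carbon-carbon bond and the hydrogen shift: the blind forecast that C4-C3 would change before N7-H1 along the path has the numbers leaning its way: the bond orders near the reactant end put C4-C3 slightly ahead, though the lead is not wide enough on every measure for a firm call. On the shape of the path: the forecast that the path would run in two stages does not hold: the path has a single stage.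

Finally, look at the same atoms near the product end, where the calculation finds that 97% into the stretch of the path in which the bonds change, the electronic energy at B3LYP-D3(BJ)/def2-SVP in the gas phase stands at -3.3 kcal/mol above the complex of the two partners; C4-C3 is 1.63 Å long (bond order 0.86), N7-H1 is 1.01 Å long (0.85), C1-H1 is 1.93 Å long (0.04).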